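Bonds to make, read off `CC[C:4]#[N+:3][CH2-:2].CCC[C:8]#[C:1]C>>CCC[C:8]1=[C:1](C)[CH2:2][N:3]=[C:4]1CC`: C4-C8 and C2-C1. On the left, C2 is a methylene end carrying the negative formal charge, N3 carries the positive one, and C4 bears an ethyl group. In the other partner, C8 bears a propyl group and C1 a methyl group, with a triple bond between them. On the right, C8-C1 is a double bond, and N3-C4 has also dropped from a triple to a double bond. The atoms C8, C1, C2, N3 and C4 end up in one five-membered ring, with the ethyl group still on C4 and the methyl group still on C1.

As drawn, from left to right, this step is a 1,3-dipolar cycloaddition of a nitrile ylide to an alkyne.

A chemist planning this step wants the height of the barrier, and any such height belongs to some level of theory. The saddle point and the minima on both sides were optimised at B3LYP-D3(BJ)/def2-SVP, and every other level here is a single point on those geometries. How high is the barrier on those geometries? How far does the figure differ from one level to the next? How much energy does the whole step give off at each level?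

For the numbers that come, unless the sentence names something else, read every energy as electronic energy at B3LYP-D3(BJ)/def2-SVP in the gas phase and every barrier as measured from the separated molecules. Start with the level that found the geometry: the saddle point comes with a barrier of 8.6 kcal/mol at B3LYP-D3(BJ)/def2-SVP in the gas phase, in electronic energy, above the separated molecules. Staying with the same basis set, the next single point yields a barrier of 15.4 kcal/mol at B3LYP/def2-SVP//B3LYP-D3(BJ)/def2-SVP in the gas phase, in electronic energy, above the separated molecules. Changing both functional and basis set, the last single point yields a barrier of 10.8 kcal/mol at M06-2X/6-311+G(d,p)//B3LYP-D3(BJ)/def2-SVP in the gas phase, in electronic energy, above the separated molecules.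

Now the reaction energies, taken in the same order. The level of the geometry has a reaction energy of -90.7 kcal/mol at B3LYP-D3(BJ)/def2-SVP in the gas phase, in electronic energy, between the separate, relaxed molecules of the two sides. The single point with the same basis set has a reaction energy of -81.6 kcal/mol at B3LYP/def2-SVP//B3LYP-D3(BJ)/def2-SVP in the gas phase, in electronic energy, between the separate, relaxed molecules of the two sides. The last single point has a reaction energy of -91.4 kcal/mol at M06-2X/6-311+G(d,p)//B3LYP-D3(BJ)/def2-SVP in the gas phase, in electronic energy, between the separate, relaxed molecules of the two sides.

Two shifts in the barrier remain to be read, again in that order. At B3LYP-D3(BJ)/def2-SVP, in electronic energy, the D3(BJ) dispersion term lowers the barrier, counted from the separated molecules, by 6.8 kcal/mol. For the last single point, set against B3LYP-D3(BJ)/def2-SVP, M06-2X/6-311+G(d,p)//B3LYP-D3(BJ)/def2-SVP raises the barrier, counted from the separated molecules, by 2.2 kcal/mol; both barriers are in electronic energy in the gas phase.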